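A: Take the two reactions as drawn. The hydrogen member is `C/[CH:9]=[C:1](C)\[N:3]=[CH:4]\C>>C[CH:9]1[C:1](C)=[N:3][CH:4]1C` and the amino member is `C/[CH:4]=[N:3]/[C:1](C)=[C:9](\C)N>>C[CH:4]1[N:3]=[C:1](C)[C:9]1(C)N`. In each, C9 and C4 are the two outer atoms of a four-atom chain that runs C9, C1, N3, C4. C1 bears a methyl group, C4 a methyl group and a hydrogen, C9 a methyl group.

B: And the one change?

A: It sits on C9 itself, an atom that gains a bond. One member has a hydrogen there, the other an amino group. C4-C9 forms, C1-C9 drops to a single bond, C1-N3 rises to a double bond, C4-N3 drops to a single bond. The product is a four-membered ring with one nitrogen in it.

B: What would one say from the structures alone?

A: The forecaster reasoned that the amino nitrogen pushes electron density through C9 and C1 toward N3 and thereby stabilises the open reactant. It expected that conjugation to be interrupted once C9 turns pyramidal. The forecaster concluded that the amino group would stabilise the reactant more than the transition state. It also thought that a ring carbon with four substituents at C9 would cost extra. The hydrogen member was expected to have the lower barrier, with the gap coming mainly from the lost conjugation.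

B: Conventions, before any energy.

A: For the energies, what follows is electronic energy at B3LYP-D3/TZVP in the gas phase wherever nothing else is named, with each barrier counted from the reactant as the data set optimised it on its own. The energies are the RGD1 data set's own, at B3LYP-D3/TZVP; the set assigned each saddle point to its reaction with a trained classifier and reports no path followed from any of them at a DFT level; bond orders and charges are ours, at B3LYP-D3(BJ)/def2-SVP on the data set's geometries.

B: Which member, then?

A: The blind forecast that the hydrogen member would have the lower barrier does not hold: the barrier in electronic energy at B3LYP-D3/TZVP in the gas phase (above the reactant as the data set optimised it on its own) for the amino member, 37.8 kcal/mol, is lower than that for the hydrogen member, 42.5 kcal/mol.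

B: And the size of the difference?

A: On the gap between the two, the blind forecast of 5.0 kcal/mol for the gap by which the hydrogen member would lie below the other, both barriers taken in electronic energy at B3LYP-D3/TZVP in the gas phase (above the reactant as the data set optimised it on its own), came out 9.7 kcal/mol too large. Stated from one member to the other, the barrier in electronic energy at B3LYP-D3/TZVP in the gas phase (above the reactant as the data set optimised it on its own) of the amino member lies 4.7 kcal/mol below that of the hydrogen member.

B: Now the saddle points. The group stands on C9. The bond I would ask about is the new one to C4.

A: A definition is needed here: by bond order is meant the Wiberg bond order in the IAO basis, at B3LYP-D3(BJ)/def2-SVP on the data set's geometries. For that bond, the share of its change in bond order that C4-C9 has made at the transition state of the hydrogen member, 54%, and the share of its change in bond order that C9-C4 has made at the transition state of the amino member, 50%, are about the same.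

B: Where does each saddle point stand between its two sides?

A: In the calculation, the transition state is central in both members.

B: What about the two ring products against their open reactants?

A: For the two closures, the reaction energy in electronic energy at B3LYP-D3/TZVP in the gas phase (between the molecules of the two sides, each as the data set optimised it on its own) for the hydrogen member, 6.8 kcal/mol, is lower than that for the amino member, 12.4 kcal/mol.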